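A: In `CCC[C:5]1=[C:3](C)[C@@H:4]2CC[C@H:7]1[C:8]2=[O:2]>>CCC[C:5]1=[CH:7]CC[CH:4]=[C:3]1C.[C-:8]#[O+:2]`, C4-C8 and C7-C8 have to break. C4-C3 rises to a double bond, C5-C7 rises to a double bond, and C3-C5 drops to a single bond.

B: What becomes of C8?

A: It leaves with O2 as `[C-:8]#[O+:2]`. C8-O2 is drawn double in the ketone and triple in the departing molecule. The six-membered ring that stays behind carries the propyl group on C5 and the methyl group on C3.

B: Then give the step its name.

A: As drawn, from left to right, this step is a cheletropic loss of carbon monoxide from a cyclic ketone to a diene.

B: How high is the saddle point on that path? Is that one number or several? Which kind of energy does it come in, and counted from where?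

A: Let us fix the convention. Energies are given in electronic energy at ωB97M-V/def2-TZVP//B3LYP-D3(BJ)/def2-SVP in the gas phase, unless something else is named, and a barrier is counted from the reactant at its lowest located minimum. On that footing the step has a barrier of 40.5 kcal/mol in electronic energy above the reactant at its lowest located minimum at ωB97M-V/def2-TZVP//B3LYP-D3(BJ)/def2-SVP in the gas phase.

B: Now go through the other kinds of energy, one at a time. What does zero-point energy do to it?

A: With that term included, the step shows a barrier of 37.9 kcal/mol in electronic energy with zero-point energy above the reactant at its lowest located minimum at ωB97M-V/def2-TZVP//B3LYP-D3(BJ)/def2-SVP in the gas phase.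

B: And enthalpy?

A: The calculation has a barrier of 38.5 kcal/mol in enthalpy above the reactant at its lowest located minimum at ωB97M-V/def2-TZVP//B3LYP-D3(BJ)/def2-SVP in the gas phase. Seen as a shift, going from electronic energy to enthalpy at B3LYP-D3(BJ)/def2-SVP in the gas phase lowers the barrier, counted from the reactant at its lowest located minimum, by 2.1 kcal/mol.

B: Free energy is next. Where does it stand at a pressure of one atmosphere?

A: The harmonic treatment yields a barrier of 37.0 kcal/mol in free energy (harmonic, 1 atm) above the reactant at its lowest located minimum at ωB97M-V/def2-TZVP//B3LYP-D3(BJ)/def2-SVP in the gas phase.

B: And with the low modes handled separately?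

A: For that treatment we have a barrier of 37.3 kcal/mol in free energy (low modes after Grimme, 1 atm) above the reactant at its lowest located minimum at ωB97M-V/def2-TZVP//B3LYP-D3(BJ)/def2-SVP in the gas phase.

B: That leaves the standard state. What does the term mean?

A: The standard state of a free energy for dissolved species is the agreed reference concentration at which every species is taken to stand.

B: What do the two treatments give on that basis?

A: The harmonic one comes to a barrier of 37.0 kcal/mol in free energy (harmonic, 1 M) above the reactant at its lowest located minimum at ωB97M-V/def2-TZVP//B3LYP-D3(BJ)/def2-SVP in the gas phase. The other stands at a barrier of 37.3 kcal/mol in free energy (low modes after Grimme, 1 M) above the reactant at its lowest located minimum at ωB97M-V/def2-TZVP//B3LYP-D3(BJ)/def2-SVP in the gas phase.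

B: From where is the count made? Is there a second starting point?

A: Each of those barriers starts from `CCCC1=C(C)[C@@H]2CC[C@H]1C2=O` at its lowest located minimum. The path has a starting point of its own, the minimum at its reactant end, and from there the step has a barrier of 40.0 kcal/mol in electronic energy above the minimum at the reactant end of the path at ωB97M-V/def2-TZVP//B3LYP-D3(BJ)/def2-SVP in the gas phase.

B: And where does the step lead?

A: The step has a reaction energy in electronic energy between the minima at the two ends of the path at ωB97M-V/def2-TZVP//B3LYP-D3(BJ)/def2-SVP in the gas phase that comes to 7.2 kcal/mol. It also has a reaction energy in electronic energy between the minima at the two ends of the path at B3LYP-D3(BJ)/def2-SVP in the gas phase that comes to 9.2 kcal/mol.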